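`F[C:2][F:7].COC(=O)OC(C)(C)[C:8]#[CH:4]`

The question is which bonds change when this carbene meets this alkyne, and how far the barrier of the step differs between two kinds of calculation. Two fluorine atoms sit on the carbene carbon C2, one of them labelled F7, and C2 bears nothing else. On the alkyne side the reacting atoms are C4 and C8, joined by a triple bond at the end of the chain. C4 is the terminal carbon and bears one hydrogen. C8 bears a quaternary carbon, and that carbon holds two methyl groups and the oxygen of a methyl carbonate group. The two alkyne carbons therefore differ as drawn: one has a hydrogen, the other a quaternary carbon. Neither molecule carries a formal charge. The reaction as drawn is `F[C:2][F:7].COC(=O)OC(C)(C)[C:8]#[CH:4]>>COC(=O)OC(C)(C)[C:8]1=[CH:4][C@@:2]1(F)[F:7]`. As drawn, from left to right, this step is an addition of a singlet carbene to an alkyne (a cyclopropene forms).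

C2 is the one atom of the carbene that takes part in new bonds, and it meets both alkyne carbons. C2-C4 forms, and C2-C8 forms in the same step, so both new bonds end at C2. C4-C8 drops to a double bond. The carbonate group and the two methyl groups on the quaternary carbon stand as drawn on both sides, and none of their bonds is among those that change. The new ring has three members, C2, C4 and C8, with the double bond between C4 and C8. C2 now bears two fluorines and two ring carbons, C4 keeps its hydrogen, and C8 keeps the quaternary carbon as its substituent.

The geometries come from B3LYP-D3(BJ)/def2-SVP; the barriers, electronic energies in the gas phase, count from the separated molecules. From M06-2X/def2-TZVP to ωB97M-V/def2-TZVP this step's barrier goes from 9.4 kcal/mol to 11.3 kcal/mol: by +1.9 kcal/mol. The 46 steps of its class computed alike show +1.6 kcal/mol in the median for that change, eight of ten between +1.0 kcal/mol and +1.9 kcal/mol: this step lies at the upper edge of that span. For a next step of this class computed alike: add the class's median to the barrier at M06-2X/def2-TZVP and allow for 0.6 kcal/mol: in eight of ten or more of these steps the sum lay that near the barrier at ωB97M-V/def2-TZVP. On this step itself 9.4 kcal/mol with the median added gives 11.0 kcal/mol, 0.3 kcal/mol from the 11.3 kcal/mol at ωB97M-V/def2-TZVP: within that allowance; without the median added the miss is 1.9 kcal/mol; this step is itself among the 46 steps counted.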